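Which bonds are made and broken in the step `CC(C)C/[C:4](=[CH:8]/[C:6](C)=[O:1])[CH3:7]>>CC(C)C[C:4](/[CH:8]=[C:6](/C)[OH:1])=[CH2:7]`? The H7-O1 bond has to be made and the H7-C7 bond has to be broken. As drawn, from left to right, this step is a [1,5] sigmatropic shift of hydrogen from a methyl group, cis to the carbonyl group, to the oxygen of an enone or enal, giving a dienol. The reactant is `C[C:6](=[O:1])/[CH:8]=[C:4](\[CH3:7])CC(C)C`. In it C6 is the carbonyl carbon: it is double-bonded to O1, carries a methyl group and is joined to C8, which bears one hydrogen. C8 is double-bonded to C4, a carbon with no hydrogen of its own, and C4 carries an isobutyl group and the methyl carbon C7. H7 is one of the three hydrogens on C7. The atoms C7, C4, C8, C6 and O1 make an open chain of five, and H7 passes from one end of that chain to the other. Along the chain, C7-C4 rises to a double bond, C4-C8 drops to a single bond, C8-C6 rises to a double bond and C6-O1 drops to a single bond. The product is `[CH2:7]=[C:4](/[CH:8]=[C:6](/C)[OH:1])CC(C)C`, in which C7 is a methylene end on C4 and O1 bears the former H7 as a hydroxyl group on C6. On geometries from B3LYP-D3(BJ)/def2-SVP throughout: electronic energies in the gas phase, with barriers from the reactant at its lowest located minimum. Between B3LYP-D3(BJ)/def2-SVP and ωB97M-V/def2-TZVP this step's barrier moves by +2.6 kcal/mol: from 27.5 kcal/mol to 30.1 kcal/mol. In its class the 225 steps computed alike have a median move of +2.9 kcal/mol; eight of ten moves range from +2.1 kcal/mol to +3.7 kcal/mol: this step lies inside that span. For a next step computed alike, put the ωB97M-V/def2-TZVP barrier at the B3LYP-D3(BJ)/def2-SVP barrier plus the class's median, allowance 0.8 kcal/mol: of the steps counted, eight of ten or more bear that out. The bare distance between this step's two barriers is 2.6 kcal/mol; the sum with the median, 30.4 kcal/mol, is 0.3 kcal/mol off, within the allowance. This step is one of the 225 steps counted.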